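In `C(N(C[CH:1]=[CH2:2])c1c(C)ncc([c:9]1)-c1ncc2c(c1)sc(n2)NC(=O)C)(=O)OC1CCCCC1>>Cc1c2N(C(OC3CCCCC3)=O)C[CH:1][CH2:2][c:9]2c(-c2cc3sc(nc3cn2)NC(C)=O)cn1`, the reacting ring carbon C9 is drawn with neither a hydrogen nor any other substituent. Its two neighbours in the pyridine ring both bear substituents. One carries the fused bicyclic heteroaryl group with its acetamide; the other carries a nitrogen that holds both the allyl group and the cyclohexyl carbamate. A methyl group stands on the next ring carbon beyond that nitrogen-bearing carbon. The allyl group supplies the alkene carbons C1 and C2, and C2 is the terminal one.

As drawn, the step is a closure of a six-membered ring by an aryl radical on an allyl group.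

The new bond is C2-C9. The C2-C1 double bond falls to a single bond, and in the product the radical centre is drawn on C1, a ring member next to the new methylene carbon C2. The drawing leaves two questions about geometry open. How far apart are C2 and C9 at the transition state? And how long is the C2-C1 bond there, set beside the two minima?

The computed structure shows C2-C9 at 2.30 Å at the saddle point, beside C2-C9 at 1.51 Å at the path's end. For the alkene bond, the computation yields C2-C1 of length 1.32 Å at the start of the path, a C2-C1 distance of 1.35 Å in the transition state and a C2-C1 distance of 1.49 Å at the end of the path.

How large is the barrier, and where does the step finish? The geometries and energies were produced by OrbMol v2 (a neural network potential). Here, gas-phase electronic energy is meant, counted from the minimum on the reactant side. The ring closure carries a 6.4 kcal/mol barrier. The same step comes out with a -35.5 kcal/mol reaction energy, from one end of the path to the other. The path began from a single starting conformer. The potential imitates ωB97M-V in def2-TZVPD.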